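Start with the ring of atoms in which the bonds change. Walk with me along the reactant, `O[C@@H:1]([CH2:4][CH:2]=[CH2:7])[CH:3]=[CH2:6]`: from C6 to C3, on to C1, which bears the hydroxyl group, then C4, C2 and C7. That is a chain of six carbons, and its two ends, C7 and C6, are the outer carbons of two vinyl groups. The product is `O/[CH:1]=[CH:3]/[CH2:6][CH2:7][CH:2]=[CH2:4]`. What has happened between the two drawings? C7-C6 forms. C4-C1 breaks. C2-C4 rises to a double bond and C1-C3 rises to a double bond, while C7-C2 drops to a single bond and C3-C6 drops to a single bond. At the saddle point the six reacting atoms form a ring, and the calculation finds it as a chair. The whole step is `O[C@@H:1]([CH2:4][CH:2]=[CH2:7])[CH:3]=[CH2:6]>>O/[CH:1]=[CH:3]/[CH2:6][CH2:7][CH:2]=[CH2:4]`.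

Now you need an energy, and an energy needs a convention. For everything that comes next, barriers are counted from the reactant at its lowest located minimum; unless something else is named they are given in electronic energy, in the gas phase, at B3LYP-D3(BJ)/def2-SVP. That is also the level at which the saddle point and the minima on both sides were optimised; every other level is a single point on those geometries.

How high is the climb at the geometry's own level? The calculation gives a barrier of 30.8 kcal/mol in electronic energy above the reactant at its lowest located minimum at B3LYP-D3(BJ)/def2-SVP in the gas phase.

What do the other levels give for the same saddle point? Keep the functional and change the basis set, and you get a barrier of 31.5 kcal/mol in electronic energy above the reactant at its lowest located minimum at B3LYP-D3(BJ)/def2-TZVP//B3LYP-D3(BJ)/def2-SVP in the gas phase. Change the functional next, and the calculation gives a barrier of 35.1 kcal/mol in electronic energy above the reactant at its lowest located minimum at M06-2X/def2-SVP//B3LYP-D3(BJ)/def2-SVP in the gas phase. A third functional gives a barrier of 31.9 kcal/mol in electronic energy above the reactant at its lowest located minimum at PBE0-D3(BJ)/def2-SVP//B3LYP-D3(BJ)/def2-SVP in the gas phase. The fourth functional comes with two basis sets: you find a barrier of 37.5 kcal/mol in electronic energy above the reactant at its lowest located minimum at ωB97M-V/def2-SVP//B3LYP-D3(BJ)/def2-SVP in the gas phase, and then a barrier of 38.1 kcal/mol in electronic energy above the reactant at its lowest located minimum at ωB97M-V/def2-TZVP//B3LYP-D3(BJ)/def2-SVP in the gas phase.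

And the reaction energy? At the geometry's own level the calculation gives a reaction energy of -4.8 kcal/mol in electronic energy between the separate, relaxed molecules of the two sides at B3LYP-D3(BJ)/def2-SVP in the gas phase. At the other end of our row of levels it gives a reaction energy of -3.0 kcal/mol in electronic energy between the separate, relaxed molecules of the two sides at ωB97M-V/def2-TZVP//B3LYP-D3(BJ)/def2-SVP in the gas phase.

How far does each level move the barrier? Take them in the same order. By the calculation, going from B3LYP-D3(BJ)/def2-SVP to B3LYP-D3(BJ)/def2-TZVP//B3LYP-D3(BJ)/def2-SVP, in electronic energy in the gas phase, moves the barrier, counted from the reactant at its lowest located minimum, by 0.8 kcal/mol, which counts as about the same. Next, going from B3LYP-D3(BJ)/def2-SVP to M06-2X/def2-SVP//B3LYP-D3(BJ)/def2-SVP, in electronic energy in the gas phase, raises the barrier, counted from the reactant at its lowest located minimum, by 4.4 kcal/mol. Then, going from B3LYP-D3(BJ)/def2-SVP to PBE0-D3(BJ)/def2-SVP//B3LYP-D3(BJ)/def2-SVP, in electronic energy in the gas phase, raises the barrier, counted from the reactant at its lowest located minimum, by 1.2 kcal/mol. For the fourth functional, going from B3LYP-D3(BJ)/def2-SVP to ωB97M-V/def2-SVP//B3LYP-D3(BJ)/def2-SVP, in electronic energy in the gas phase, raises the barrier, counted from the reactant at its lowest located minimum, by 6.7 kcal/mol. Finally, going from B3LYP-D3(BJ)/def2-SVP to ωB97M-V/def2-TZVP//B3LYP-D3(BJ)/def2-SVP, in electronic energy in the gas phase, raises the barrier, counted from the reactant at its lowest located minimum, by 7.3 kcal/mol.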